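Let us begin at the board with what the forecaster could see and what it could not: it could see the structures, the bonds that change, the level, the medium and the question asked, and it could see no number from the calculation. We write the step out in full, so that we all look at the same atoms: `O=[c:9]1[o:7][c:3](-c2ccc(-c3cccc(F)c3)o2)[n:6][s:2]1>>O=[C:9]=[O:7].Fc1cccc(-c2ccc([C:3]#[N+:6][S-:2])o2)c1`.

As drawn, from left to right, this step is a loss of carbon dioxide from a 1,3,4-oxathiazol-2-one to a nitrile sulfide.

Let us walk around the ring on the left. S2 is joined to C9, C9 to O7, O7 to C3, C3 to N6, and N6 closes back onto S2, which makes five ring atoms. C9 carries the carbonyl oxygen. C3 carries a furan ring, and that furan ring bears a fluorophenyl group. The bonds that break are C3-O7 and S2-C9, and no new ring closes. C9 leaves with O7 and its carbonyl oxygen as carbon dioxide. C3, N6 and S2 remain as the three-atom chain on the right, where C3-N6 is drawn as a triple bond.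

Now the reasoning that came from those structures alone. The forecaster reasoned that two ring bonds had to break while the pi systems of the two products were only beginning to form. It thought that this would demand real energy. The forecaster expected the furan ring to donate into C3 and ease the barrier slightly. The forecaster argued that C3-O7 was the more polar bond and, mistakenly, the weaker one (a carbon-oxygen bond is normally stronger than a carbon-sulfur bond), and it thought that the furan ring would assist its cleavage. On the forecaster's reasoning, S2-C9 should lengthen proportionally less. The forecaster concluded that the transition state would be central. It guessed one length for each breaking bond and one value for the barrier.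

That is everything the forecast gives us, so we turn to the other half of the board and take the calculation one item at a time. We go through the lengths of the breaking bonds, then the bonding, then the energy.

The optimised ring has a C3-O7 distance of 1.37 Å at the reactant end of the path and an S2-C9 distance of 1.79 Å. Start with the carbon-oxygen bond, where the optimised saddle structure has a C3-O7 distance of 2.03 Å at the transition state. The forecast of 2.05 Å for C3-O7 was 0.02 Å too long, which counts as a hit. The sulfur-carbon bond comes next, with an S2-C9 distance of 2.21 Å. The forecast of 2.15 Å for S2-C9 was 0.06 Å too short, which counts as a hit.

Distances tell us about geometry, so let us ask about the bonding as well. For this part of the board, charges are IAO charges and bond orders are Wiberg bond orders in the IAO basis, at B3LYP-D3(BJ)/def2-SVP. The two breaking bonds show a C3-O7 bond order of 0.28 at the transition state and an S2-C9 bond order of 0.52. The two bonds that remain show a C3-N6 bond order of 2.19 and a C9-O7 bond order of 1.54.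

How much of the journey has each breaking bond made? C3-O7 has made 73% of its change in bond order, and S2-C9 has made 50% of its change in bond order. On average the two breaking bonds stand at 62% of their change in bond order. The blind forecast that the transition state would be central does not hold: the transition state is late. Along the path the bonds change in one stage.

Let us also write down the charges, each atom with its two values side by side. At the sulfur the calculation has 0.35 e on S2 at the reactant end of the path and 0.11 e on S2 at the transition state. The carbonyl carbon carries 0.37 e on C9 at the reactant end of the path and 0.52 e on C9 at the transition state. The ring oxygen carries -0.30 e on O7 at the reactant end of the path and -0.43 e on O7 at the transition state.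

What remains is the energy, and we fix the convention on the board: barriers are counted from the reactant at its lowest located minimum; unless something else is named they are given in electronic energy, in the gas phase, at PBE0-D3(BJ)/def2-TZVP//B3LYP-D3(BJ)/def2-SVP. For the two sides of the step, the calculation has a reaction energy in electronic energy between the separate, relaxed molecules of the two sides at PBE0-D3(BJ)/def2-TZVP//B3LYP-D3(BJ)/def2-SVP in the gas phase that comes to 20.6 kcal/mol.

What about a surrounding medium? Going from the gas phase to the SMD (solvation model based on density) continuum model of acetonitrile at B3LYP-D3(BJ)/def2-SVP, in electronic energy, moves the barrier, counted from the reactant at its lowest located minimum, by 0.6 kcal/mol, which counts as about the same. Going from the gas phase to the SMD (solvation model based on density) continuum model of toluene at B3LYP-D3(BJ)/def2-SVP, in electronic energy, moves the barrier, counted from the reactant at its lowest located minimum, by 0.6 kcal/mol, which counts as about the same.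

Now the climb itself, across the levels. Keeping the structures of the saddle point and of the minima on both sides as B3LYP-D3(BJ)/def2-SVP gave them, the barrier in electronic energy above the reactant at its lowest located minimum in the gas phase is 35.2 kcal/mol at B3LYP-D3(BJ)/def2-SVP, 40.0 kcal/mol at M06-2X/6-311+G(d,p), 39.9 kcal/mol at ωB97X-D/6-311+G(d,p), 42.9 kcal/mol at ωB97X-D/def2-TZVP and 42.6 kcal/mol at PBE0-D3(BJ)/def2-TZVP. The blind forecast of 33.0 kcal/mol for the barrier in electronic energy above the reactant at its lowest located minimum at PBE0-D3(BJ)/def2-TZVP//B3LYP-D3(BJ)/def2-SVP in the gas phase was 9.6 kcal/mol too low.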